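`N#[C:2][CH2:7][CH:6](O)[NH2:9]`

At the saddle point the reacting atoms C2, C7, C6 and N9 form a ring of four atoms, and every bond that changes lies within it. The reactant `N#[C:2][CH2:7][CH:6](O)[NH2:9]` carries a cyano group on the methylene carbon C7, and C7 is joined to C6, the carbon that bears both the hydroxyl group and the amino nitrogen N9. The products are `O[CH:6]=[CH2:7]` and `N#[C:2][NH2:9]`. Reading the drawn structures against each other gives the list of changes. N9-C2 forms, which places the amino group on the cyano carbon. C7-C2 breaks, which frees the cyano carbon from the chain. C6-N9 breaks, which frees the nitrogen from the carbon that keeps the hydroxyl group. C6-C7 rises to a double bond and becomes the alkene of the enol. One molecule thus leaves as two fragments in the same step, with the amino group and the cyano group exchanging their partners across the ring.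

The saddle point and the minima on both sides of it were optimised at B3LYP-D3(BJ)/def2-SVP; any other level enters as a single point on those structures. How high is the barrier for this exchange, and what does the number come to when the level is changed? A convention comes before the energies: unless something else is named, an energy here is an electronic energy at B3LYP-D3(BJ)/def2-SVP in the gas phase, and a barrier is counted from the minimum at the reactant end of the path. For the climb, on the geometries optimised at B3LYP-D3(BJ)/def2-SVP, the saddle point's and those of the minima on both sides, the barrier in electronic energy above the minimum at the reactant end of the path in the gas phase comes to 72.4 kcal/mol at B3LYP-D3(BJ)/def2-SVP, 72.8 kcal/mol at B3LYP/def2-SVP and 79.5 kcal/mol at ωB97M-V/def2-TZVP. The reaction energy at the level of the geometries is found as a 16.6 kcal/mol reaction energy in electronic energy between the minima at the two ends of the path at B3LYP-D3(BJ)/def2-SVP in the gas phase. What part does the dispersion term play? Here, at B3LYP-D3(BJ)/def2-SVP, in electronic energy, the D3(BJ) dispersion term moves the barrier, counted from the minimum at the reactant end of the path, by 0.4 kcal/mol, which counts as about the same. With that term left out, the two ends of the path are separated by a 16.1 kcal/mol reaction energy in electronic energy between the minima at the two ends of the path at B3LYP/def2-SVP//B3LYP-D3(BJ)/def2-SVP in the gas phase. Next comes the remaining level, for which the single points yield a 20.6 kcal/mol reaction energy in electronic energy between the minima at the two ends of the path at ωB97M-V/def2-TZVP//B3LYP-D3(BJ)/def2-SVP in the gas phase. For the barrier, set against B3LYP-D3(BJ)/def2-SVP, ωB97M-V/def2-TZVP//B3LYP-D3(BJ)/def2-SVP raises the barrier, counted from the minimum at the reactant end of the path, by 7.1 kcal/mol, both in electronic energy in the gas phase.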